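`C[C:6](O)=[O:8].C#[C:1][CH:3](C)[NH2:4]`

Seeing the two structures, the forecaster thought of a cyclic group transfer in which carbon would migrate in place of hydrogen. What the drawing itself says comes first. The amine has C3 bearing a methyl group, N4 and the alkyne, with C1 as the alkyne carbon attached to C3, and H4 sits on N4. The acid has C6 as its carbonyl carbon and O8 as its carbonyl oxygen. Two bonds form, C1-C6 and H4-O8, and two break, C3-C1 and N4-H4. C3-N4 rises to a double bond, and C6-O8 drops to a single bond. The reacting atoms form a ring of six atoms at the transition state. C6 ends up bearing the alkynyl group, a methyl group and two hydroxyl groups.

Two difficulties were expected. The forecaster reasoned that breaking a carbon-carbon single bond inside a cyclic array would be costly. It argued that carbon should migrate poorly through such a ring because its orbitals should be too directional to bridge two centres comfortably. The alkynyl group would be the best carbon migrator on offer, but the forecaster still expected a hard step. The forecaster judged the product side unfavourable, since a carbon with two hydroxyl groups should compare poorly with a carbonyl. The new carbon-nitrogen double bond was thought to repay that cost only partly. The forecaster concluded that an endothermic step moving carbon should have a late transition state. It reasoned that the new carbon-carbon bond should be on its way to formed and that the proton should already sit mostly on oxygen. It guessed one figure for the barrier and one for each of those two distances, with a short one for H4-O8.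

Now the calculation, and names for the two molecules: partner A is `C#[C:1][CH:3](C)[NH2:4]`, which bears C1, H4, C3 and N4, and partner B is `C[C:6](=[O:8])O`, which bears C6 and O8. The path has a single stage. One convention before any energy: energies are given in electronic energy at ωB97M-V/def2-TZVP//B3LYP-D3(BJ)/def2-SVP in the gas phase, unless something else is named, and a barrier is counted from the complex of the two partners.

Now the height of the climb. With the saddle point and the minima on both sides kept as optimised at B3LYP-D3(BJ)/def2-SVP, the barrier in electronic energy above the complex of the two partners in the gas phase comes to 60.3 kcal/mol at B3LYP-D3(BJ)/def2-SVP, 64.9 kcal/mol at M06-2X/def2-TZVP and 65.9 kcal/mol at ωB97M-V/def2-TZVP. The blind forecast of 43.0 kcal/mol for the barrier in electronic energy above the complex of the two partners at ωB97M-V/def2-TZVP//B3LYP-D3(BJ)/def2-SVP in the gas phase came out 22.9 kcal/mol too low. The energy balance of the step is a reaction energy in electronic energy between the minima at the two ends of the path at ωB97M-V/def2-TZVP//B3LYP-D3(BJ)/def2-SVP in the gas phase that comes to 23.3 kcal/mol. Bending each partner into its saddle-point shape has a price: the electronic distortion energy of partner A at B3LYP-D3(BJ)/def2-SVP in the gas phase, 56.5 kcal/mol, is larger than that of partner B, 28.4 kcal/mol. Against that stands an electronic interaction energy of -32.5 kcal/mol between the two distorted partners at the transition state at B3LYP-D3(BJ)/def2-SVP in the gas phase.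

On to the geometry. The two bonds that break come in as C3-C1 at 1.48 Å at the reactant end of the path and N4-H4 at 1.02 Å. Then come C3-C1 at 2.07 Å at the transition state and N4-H4 at 1.10 Å. For the new carbon-carbon bond the calculation has C1-C6 at 1.50 Å at the product end of the path. The companion figure is C1-C6 at 1.79 Å at the transition state. The forecast of 2.05 Å for C1-C6 came out 0.26 Å too long. On the oxygen side the optimised structures carry H4-O8 at 0.99 Å at the product end of the path, paired with H4-O8 at 1.43 Å at the transition state. The forecast of 1.15 Å for H4-O8 came out 0.28 Å too short.

Electrons next, with one definition to fix: by bond order is meant the Wiberg bond order in the IAO basis, by charge the IAO charge, at B3LYP-D3(BJ)/def2-SVP. Partner A has given up 0.28 e of charge at the transition state, and partner B has taken up 0.28 e of charge at the transition state. On the nitrogen side there is -0.55 e on N4 at the reactant end of the path, paired with -0.40 e on N4 at the transition state. The oxygen gives -0.47 e on O8 at the reactant end of the path and -0.59 e on O8 at the transition state.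

The bonds that change order carry C3-N4 with a bond order of 1.47 and C6-O8 with a bond order of 1.31. The bond order of H4-O8 at the transition state, 0.24, is smaller than that of C1-C6, 0.62. The bond order of C3-C1 at the transition state, 0.37, is smaller than that of N4-H4, 0.66.

How far has each bond come? C1-C6 stands at 64% of its change in bond order at the transition state, and C3-C1 stands at 64% of its change in bond order. On the proton's side, N4-H4 stands at 31% of its change in bond order, and H4-O8 stands at 29% of its change in bond order. The four forming and breaking bonds have made 47% of their change in bond order on average, with a synchronicity of 0.76 at the transition state. The blind forecast that the transition state would be late does not hold: this is a central transition state.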